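Notes to self on this one, with the drawn step up front: `C/[N:1]=[N+:2](\C)[N-:8]C(=O)C(F)(F)F.CS[C:6]#[CH:5]>>CS[C:6]1=[CH:5][N:1](C)[N:2](C)[N:8]1C(=O)C(F)(F)F`.

Start with what stands on the reacting atoms. In `C/[N:1]=[N+:2](\C)[N-:8]C(=O)C(F)(F)F` there is a chain of three nitrogens, N1, N2 and N8. N1 carries a methyl group and is double-bonded to N2. N2 carries another methyl group and the formal plus charge. N8 is singly bonded to N2 and carries the formal minus charge, and its remaining substituent is an acyl group: a carbonyl carbon that bears a trifluoromethyl group. The carbonyl oxygen and the three fluorines are outside the reacting atoms, but the carbonyl carbon stands right next to N8.

The other molecule, `[CH:5]#[C:6]SC`, is small. C5 and C6 are joined by the triple bond. C5 is the end carbon and carries one hydrogen. C6 carries a sulfur atom, and that sulfur carries a methyl group.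

The step drawn here, read from left to right, is a 1,3-dipolar cycloaddition of an azimine to an alkyne.

Now the bonds, atom by atom. Two bonds form. N1-C5 is a new bond, and it joins the methyl-bearing end of the nitrogen chain to the hydrogen-bearing alkyne carbon. N8-C6 is the other new bond, and it joins the acyl-bearing nitrogen to the sulfur-bearing carbon. N1-N2 drops to a single bond. C5-C6 goes from the triple bond as drawn to the double bond as drawn. Nothing is marked as breaking outright, and every substituent stays on its atom.

The product `CS[C:6]1=[CH:5][N:1](C)[N:2](C)[N:8]1C(=O)C(F)(F)F` is a five-membered ring of three nitrogens and two carbons. Walking round it gives C6, C5, N1, N2, N8 and back to C6. The formal charges on N2 and N8 are gone in this drawing, and the product is a neutral structure with no separated charges. The methylthio group on C6 and the acyl group on N8 end up on neighbouring ring atoms. The methyl group on N1 stands next to the ring hydrogen on C5, and the other methyl group stands on N2, between N1 and N8.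

So the open question is this: how far have N1-C5 and N8-C6 come at the saddle point, and where does this step stand among its like?

Counted from the complex of the two partners, the energies are electronic, at B3LYP-D3(BJ)/def2-SVP in the gas phase; how far a bond has come is measured by the share made of its change in Wiberg bond order from end to end of the path. The step has a barrier of 14.8 kcal/mol and a reaction energy of -41.3 kcal/mol. The saddle point has N1-C5 at 1.96 Å (bond order 0.42) and N8-C6 at 2.45 Å (bond order 0.19). There the two forming bonds have come 29% of their way on the mean; in its class, 158 steps computed alike, the median is 30% and eight of ten lie between 28% and 32%: this step lies at the lower edge of that span, within a point of its end. Of these steps the half with a reaction energy of -51.5 kcal/mol or under has its saddle points at a median of 29%, the other half at 30%: within a point of each other: in this class the two halves do not part; this step is of the less downhill half. Its class beside two others computed alike, in the order of their median reaction energies; each gives that median and the median of how far the bonds have come at the saddle points: this step's own class, 158 steps: -51.5 kcal/mol, 30%; 434 steps of the kind a 1,3-dipolar cycloaddition of an azide to an alkene: -21.0 kcal/mol, 35%; 128 steps of the kind a loss of dihydrogen from a five-membered ring (a 1,4-elimination across the ring): +10.1 kcal/mol, 47%. In this step's class the bonds have come within 2 points of the class's median in eight of ten or more of the steps: so much to allow for on a next step of the class.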